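`N#C[c:1]1[cH:7][cH:3]o[cH:5]1.COC(=O)[CH:6]=[CH2:2]`

Look at the bonds before anything else. C3-C2 forms and C5-C6 forms; these are the two new bonds, and no bond breaks outright. Inside the furan, C3-C7 drops to a single bond and C1-C5 drops to a single bond, while C7-C1 rises to a double bond. In the acrylate, C2-C6 drops to a single bond. The whole step is `N#C[c:1]1[cH:7][cH:3]o[cH:5]1.COC(=O)[CH:6]=[CH2:2]>>COC(=O)[C@@H:6]1[C@H:5]2O[C@H:3]([CH:7]=[C:1]2C#N)[CH2:2]1`.

Who brings what? The furan `N#C[c:1]1[cH:7][cH:3]o[cH:5]1` carries its cyano group on C1, and its ring oxygen joins C3 and C5. The alkene `[CH2:2]=[CH:6]C(=O)OC` has a methylene end, C2, and the ester group on C6. The product `COC(=O)[C@H:6]1[CH2:2][C@H:3]2[CH:7]=[C:1](C#N)[C@@H:5]1O2` keeps the oxygen as a bridge between C3 and C5. At the saddle point the reacting atoms form a ring of six atoms, and its shape is endo, with the acrylate s-cis.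

Now you need an energy, and with it a convention: what follows is electronic energy at B3LYP-D3(BJ)/def2-SVP in the gas phase wherever nothing else is named, with each barrier counted from the separated molecules. How high is the saddle point, and where does the product lie? The optimisation itself yields a barrier of 13.5 kcal/mol in electronic energy above the separated molecules at B3LYP-D3(BJ)/def2-SVP in the gas phase. For the product side you find a -12.8 kcal/mol reaction energy in electronic energy between the separate, relaxed molecules of the two sides at B3LYP-D3(BJ)/def2-SVP in the gas phase.

What does the number become when the dispersion term is left out? The single points return a barrier of 23.3 kcal/mol in electronic energy above the separated molecules at B3LYP/def2-SVP//B3LYP-D3(BJ)/def2-SVP in the gas phase. Stated as a shift, at B3LYP-D3(BJ)/def2-SVP, in electronic energy, the D3(BJ) dispersion term lowers the barrier, counted from the separated molecules, by 9.9 kcal/mol.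

Next, change the basis set alone. You then have a barrier of 17.9 kcal/mol in electronic energy above the separated molecules at B3LYP-D3(BJ)/def2-TZVP//B3LYP-D3(BJ)/def2-SVP in the gas phase. As a shift, set against B3LYP-D3(BJ)/def2-SVP, B3LYP-D3(BJ)/def2-TZVP//B3LYP-D3(BJ)/def2-SVP raises the barrier, counted from the separated molecules, by 4.4 kcal/mol, both in electronic energy in the gas phase. The product side at this level shows a -7.5 kcal/mol reaction energy in electronic energy between the separate, relaxed molecules of the two sides at B3LYP-D3(BJ)/def2-TZVP//B3LYP-D3(BJ)/def2-SVP in the gas phase.

Now the other names, one after another. With the hybrid that comes next, set against B3LYP-D3(BJ)/def2-SVP, PBE0-D3(BJ)/def2-TZVP//B3LYP-D3(BJ)/def2-SVP moves the barrier, counted from the separated molecules, by 0.3 kcal/mol, which counts as about the same, both in electronic energy in the gas phase. For the range-separated one, set against B3LYP-D3(BJ)/def2-SVP, ωB97X-D/def2-TZVP//B3LYP-D3(BJ)/def2-SVP raises the barrier, counted from the separated molecules, by 6.5 kcal/mol, both in electronic energy in the gas phase.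

One level remains. What does it say of the barrier? The answer is a barrier of 13.8 kcal/mol in electronic energy above the separated molecules at M06-2X/6-31G(d)//B3LYP-D3(BJ)/def2-SVP in the gas phase.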